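I read a step like this the way I read any scheme, starting with what hangs on the atoms that react: `N#Cc1ccc(-c2ccc(-[c:2]3[n:8][s:7][c:6](=O)[o:9]3)cc2)cc1>>N#Cc1ccc(-c2ccc([C:2]#[N+:8][S-:7])cc2)cc1.O=[C:6]=[O:9]`. On the left stands `N#Cc1ccc(-c2ccc(-[c:2]3[n:8][s:7][c:6](=O)[o:9]3)cc2)cc1`, a five-membered heterocycle with an aryl arm. Going round the ring, the members are C2, N8, S7, C6 and O9, and O9 closes back onto C2. C2 is the one ring atom with a carbon substituent: it bears a benzene ring, that ring carries a second benzene ring at its para position, and the second ring has a cyano group at its own para position. C6 carries a carbonyl oxygen outside the ring, an atom without a label, and its ring neighbours are S7 and O9. N8, S7 and O9 bear no substituent: each of these three has its two ring neighbours and nothing else. No ring atom carries a hydrogen.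

The step drawn here, read from left to right, is a loss of carbon dioxide from a 1,3,4-oxathiazol-2-one to a nitrile sulfide.

Now the bookkeeping, atom by atom. Two bonds break, and both are ring bonds: C2-O9 and S7-C6. They stand on opposite sides of the ring, which therefore comes apart into two fragments. No pair of atoms that starts unbonded ends up bonded: one molecule simply gives two. The first fragment holds C2, N8 and S7. It stays on the aryl arm and becomes the nitrile sulfide `N#Cc1ccc(-c2ccc([C:2]#[N+:8][S-:7])cc2)cc1`. In that product C2-N8 is drawn as a triple bond, N8 bears a positive formal charge, S7 bears a negative one, and N8 stays bonded to S7. The cyano group at the outer end of the arm is drawn the same on both sides of the arrow, and so are the two benzene rings. The second fragment holds C6, O9 and the unlabelled carbonyl oxygen, and it leaves as carbon dioxide, `O=[C:6]=[O:9]`. In it C6-O9 rises to a double bond, and C6 ends with two double bonds to oxygen. What I want from the path is where the saddle point lies between the intact ring and these two fragments.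

A bond's progress is the share made of its change in Wiberg bond order from end to end of the path; the energies, electronic, in the gas phase, at B3LYP-D3(BJ)/def2-SVP, count from the minimum at the reactant end of the path. The step has a barrier of 34.2 kcal/mol and a reaction energy of +8.6 kcal/mol. The saddle point in numbers: C2-O9 2.04 Å (bond order 0.27) and S7-C6 2.21 Å (bond order 0.51). There the two breaking bonds have come 62% of their way on the mean; in its class, 44 steps computed alike, the median is 62% and eight of ten lie between 61% and 63%: this step lies at that median. Up to a reaction energy of +8.6 kcal/mol, their median, these steps make up the less uphill half, with saddle points at a median of 62%; the other half at 62%: within a point of each other: in this class the two halves do not part; this step is of the less uphill half. Three classes computed alike, in the order of their median reaction energies, each with that median and with the median of how far the bonds have come at its saddle points: a loss of carbon dioxide from a dioxazolone to an isocyanate (the Lossen type), 65 steps: -46.0 kcal/mol, 45%; a 1,3-dipolar cycloaddition of a diazo compound to an alkene, 657 steps: -23.3 kcal/mol, 34%; this step's class, 44 steps: +8.6 kcal/mol, 62%. In 100 of every 100 steps of this step's class the bond that stands in C2-O9's place is further along at the saddle point than the one in S7-C6's, in 0 the other way round; in 0 the two are level or no call can be made; in this step C2-O9 is the further along. On a next step of this step's class allow for one point to either side of the class's median: eight of ten or more of its steps lie within that. On the same geometries the more reliable ωB97M-V/def2-TZVP gives this step a barrier of 42.1 kcal/mol and a reaction energy of +17.8 kcal/mol. At ωB97M-V/def2-TZVP the median reaction energy for this step's class would be about +18 kcal/mol in place of +8.6 kcal/mol. At ωB97M-V/def2-TZVP the median reaction energy for the 1,3-dipolar cycloaddition of a diazo compound to an alkene would be about -31 kcal/mol in place of -23.3 kcal/mol.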